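`CC(C)[C:6]#[N+:3][O-:9].COC[C:1]#[CH:2]`

An isopropyl group sits on C6 of the nitrile oxide `CC(C)[C:6]#[N+:3][O-:9]`; C6 is joined by a triple bond to N3, which carries the formal positive charge, and O9 at the end of the chain carries the formal negative charge. The alkyne `[CH:2]#[C:1]COC` has a methoxymethyl group on C1, its methylene carbon standing between C1 and the ether oxygen, and one hydrogen on the terminal carbon C2. The step as drawn is `CC(C)[C:6]#[N+:3][O-:9].COC[C:1]#[CH:2]>>COC[c:1]1[c:6](C(C)C)[n:3][o:9][cH:2]1`. As drawn, from left to right, this step is a 1,3-dipolar cycloaddition of a nitrile oxide to an alkyne. Two bonds form: C6-C1 joins the carbon end of the nitrile oxide to the substituted alkyne carbon, and O9-C2 joins its oxygen end to the terminal alkyne carbon. The triple bond C6-N3 becomes a double bond, and the triple bond C1-C2 becomes a double bond. The product `COC[c:1]1[cH:2][o:9][n:3][c:6]1C(C)C` is a neutral isoxazole, a new five-membered ring in which N3 and O9 stand side by side, C6 bears the isopropyl group, C1 the methoxymethyl group, and C2 its hydrogen, now next to O9. Electronic energies in the gas phase, barriers from the separated molecules; both levels on geometries from B3LYP-D3(BJ)/def2-SVP. -7.5 kcal/mol: by so much this step's barrier moves from B3LYP/def2-SVP, 15.4 kcal/mol, to B3LYP-D3(BJ)/def2-SVP, 7.9 kcal/mol. That move has a median of -6.9 kcal/mol in its class (138 steps computed alike) and runs from -8.5 kcal/mol to -5.2 kcal/mol in eight of ten: this step lies inside that span. For a next step computed alike expect the barrier at B3LYP-D3(BJ)/def2-SVP within 1.7 kcal/mol of its barrier at B3LYP/def2-SVP plus the class's median: of the steps counted, eight of ten or more bear that out. Left as it stands, this step's 15.4 kcal/mol at B3LYP/def2-SVP lies 7.5 kcal/mol from its barrier at B3LYP-D3(BJ)/def2-SVP; adding the median gives 8.5 kcal/mol and leaves 0.6 kcal/mol: within the allowance. None of the 138 steps counted is this step.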